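Start with the drawing. In the nitrone `c1ccc([N+:7](=[CH2:6])[O-:4])cc1` the nitrogen N7 carries a phenyl ring and a formally negative oxygen, O4, and it is double-bonded to C6, a bare methylene end with only hydrogens on it. The alkyne `Br[C:8]#[CH:5]` has a bromine on C8 and a hydrogen on C5. What a synthetic chemist wants to know is where that bromine ends up, and there are two ways of pairing the reacting ends.

One pairing is drawn as `c1ccc([N+:7](=[CH2:6])[O-:4])cc1.Br[C:8]#[CH:5]>>Br[C:8]1=[CH:5][O:4][N:7](c2ccccc2)[CH2:6]1`. Here C6-C8 forms and O4-C5 forms, giving `Br[C:8]1=[CH:5][O:4][N:7](c2ccccc2)[CH2:6]1`. This is the substituted carbon at carbon path: the bromine-bearing carbon ends up bonded to C6. The other pairing is `c1ccc([N+:7](=[CH2:6])[O-:4])cc1.Br[C:8]#[CH:5]>>Br[C:8]1=[CH:5][CH2:6][N:7](c2ccccc2)[O:4]1`. Here C6-C5 forms and O4-C8 forms, giving `Br[C:8]1=[CH:5][CH2:6][N:7](c2ccccc2)[O:4]1`. This is the substituted carbon at oxygen path: the bromine-bearing carbon ends up bonded to O4.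

Both products are rings of five atoms with the phenyl ring still on N7. In both, C6-N7 drops to a single bond, and the triple bond between C5 and C8 is drawn as a double bond. Reading round from N7, the ring runs O4, C5, C8, C6 on the substituted carbon at carbon path and O4, C8, C5, C6 on the substituted carbon at oxygen path.

The forecaster thought that O4 would be the nucleophilic end of the nitrone and C6 the electrophilic one. It reasoned that the bromine would make C8 the electrophilic carbon of the alkyne. The forecaster judged that the small oxygen end should approach the brominated carbon, and that C5 should go to C6 beside the phenyl ring. The forecaster argued that the opposite pairing would put the brominated carbon too close to the phenyl-bearing nitrogen (a mistake, as C8 ends up the same number of bonds from N7 in both pairings), and that it would match O4 with the less electrophilic carbon. The forecaster expected that the substituted carbon at oxygen path would have the lower barrier.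

What follows is electronic energy at ωB97M-V/def2-TZVP on geometries from B3LYP-D3(BJ)/def2-SVP in the gas phase, with each barrier counted from the separated molecules, wherever nothing else is named. The blind forecast that the substituted carbon at oxygen path would have the lower barrier does not hold: the barrier in electronic energy above the separated molecules at ωB97M-V/def2-TZVP//B3LYP-D3(BJ)/def2-SVP in the gas phase on the substituted carbon at carbon path, 9.7 kcal/mol, and that on the substituted carbon at oxygen path, 9.2 kcal/mol, are about the same.

At each transition state the reacting atoms form a ring of five atoms. How far apart are the reacting ends at that point? The saddle point on the substituted carbon at carbon path shows C6-C8 at 2.23 Å and O4-C5 at 2.22 Å at the transition state of the substituted carbon at carbon path. How much of the bonding has happened at that geometry? The bond orders are of Wiberg's kind, in the IAO basis, at B3LYP-D3(BJ)/def2-SVP. C6-C8 has made 30% of its change in bond order at the transition state of the substituted carbon at carbon path, and O4-C5 has made 22% of its change in bond order.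

Now the same reading for the other pairing, where the bromine-bearing carbon meets O4. The saddle point on the substituted carbon at oxygen path shows C6-C5 at 2.27 Å and O4-C8 at 2.20 Å at the transition state of the substituted carbon at oxygen path. C6-C5 has made 28% of its change in bond order, and O4-C8 has made 23% of its change in bond order. The transition state is early in both paths.

Back to the energies, with the two barriers placed next to each other: the barrier in electronic energy above the separated molecules at ωB97M-V/def2-TZVP//B3LYP-D3(BJ)/def2-SVP in the gas phase of the substituted carbon at oxygen path and that of the substituted carbon at carbon path lie 0.5 kcal/mol apart, which counts as about the same. The substituted carbon at oxygen path and the substituted carbon at carbon path lie too close to name a winner.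

The two ring products are the next thing to compare. The reaction energy in electronic energy between the separate, relaxed molecules of the two sides at ωB97M-V/def2-TZVP//B3LYP-D3(BJ)/def2-SVP in the gas phase on the substituted carbon at carbon path, -57.2 kcal/mol, and that on the substituted carbon at oxygen path, -58.0 kcal/mol, are about the same.

The method used for the geometries gives a barrier for each path as well, and a reader can set those figures beside the ones above. The barrier in electronic energy above the separated molecules at B3LYP-D3(BJ)/def2-SVP in the gas phase on the substituted carbon at carbon path, 4.7 kcal/mol, and that on the substituted carbon at oxygen path, 4.7 kcal/mol, are about the same.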